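Question: from the structures alone, how high is the barrier for the shift of the ethyl carbon from oxygen to nitrogen in `C[CH2:7][O:6]/[N:5]=N/N>>C[CH2:7]/[N+:5](=N\N)[O-:6]`, and what does the transition state look like?

The forecaster could see the two drawn structures, the list of bonds that change, and the level and medium of the calculation. It could see no number that the calculation produced. The drawn structures say this. In the reactant `C[CH2:7][O:6]/[N:5]=N/N` the methylene carbon C7 is bonded to O6, and O6 is bonded to N5. In the product `C[CH2:7]/[N+:5](=N\N)[O-:6]` C7 is bonded to N5, which carries a formal positive charge, and O6 carries a formal negative charge. C7-N5 forms and C7-O6 breaks. N5 and O6 are bonded in both structures, so the three reacting atoms make a ring of three atoms at the transition state.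

The forecaster reasoned that a saturated primary carbon would have to bridge nitrogen and oxygen in a tight three-centre arrangement. It thought that the ethyl group should be a poor cation and a poor anion alike, so that the migrating carbon would find no help from its substituents. The forecaster argued that the lone pair on the receiving nitrogen would help it take up the carbon, but that this nitrogen would have to rehybridise (a mistake, since its hybridisation is the same in reactant and product) and accept a formal positive charge. It reasoned that the oxygen would have to give up its bond and become an anionic oxide. The forecaster concluded that these demands should put the barrier above that of an ordinary bimolecular substitution. For the geometry, the forecaster pictured the carbon roughly equidistant from the two heteroatoms. It expected the forming bond to nitrogen to be the slightly longer one, because it thought bonds from carbon to nitrogen to be longer than those to oxygen. The forecaster judged that such an even geometry should mean a central transition state.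

Now the calculated geometry. The saddle point shows C7-N5 at 1.93 Å and C7-O6 at 2.04 Å at the transition state. The guess that the forming bond to nitrogen would be the longer one does not hold. A word on definitions comes next: bond orders are Wiberg bond orders in the IAO basis and charges are IAO charges, at B3LYP-D3(BJ)/def2-SVP on the data set's geometries. The three-membered ring shows a C7-N5 bond order of 0.42 at the transition state and a C7-O6 bond order of 0.32. On how far each bond has changed: C7-N5 stands at 45% of its change in bond order, and C7-O6 stands at 70% of its change in bond order. At the transition state, C7-N5 is less advanced than C7-O6. On the two bonds as a pair, the two forming and breaking bonds have made 58% of their change in bond order on average at the transition state. The charges there are a charge of 0.08 e on N5, a charge of -0.02 e on C7 and a charge of -0.45 e on O6.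

The question of height needs a convention: the level is B3LYP-D3/TZVP in the gas phase and the energies are given in electronic energy, unless something else is named; a barrier is counted from the reactant as the data set optimised it on its own. The RGD1 data set reports no path followed from this saddle point at a DFT level; it assigned the saddle point to this reaction with a trained classifier; the energies, at B3LYP-D3/TZVP, are the set's own, and the bond orders and charges are ours, at B3LYP-D3(BJ)/def2-SVP on the set's geometries. The calculation gives a barrier in electronic energy at B3LYP-D3/TZVP in the gas phase (above the reactant as the data set optimised it on its own) that comes to 69.4 kcal/mol. For the two sides of the reaction it gives a reaction energy in electronic energy at B3LYP-D3/TZVP in the gas phase (between the molecules of the two sides, each as the data set optimised it on its own) that comes to 10.3 kcal/mol. For the back reaction it gives a 59.2 kcal/mol reverse barrier in electronic energy at B3LYP-D3/TZVP in the gas phase (above the product as the data set optimised it on its own).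

The verdicts come item by item. On the forming bond: the blind forecast of 2.00 Å for C7-N5 at the transition state is 0.07 Å longer than the calculated value and counts as a hit. On the breaking bond: the forecast of 1.90 Å for C7-O6 is 0.14 Å shorter than the calculated value and counts as a hit. On the position of the transition state: the blind forecast that the transition state would be central holds: this is a central transition state. On the barrier: the blind forecast of 48.0 kcal/mol for the barrier in electronic energy at B3LYP-D3/TZVP in the gas phase (above the reactant as the data set optimised it on its own) lies 21.4 kcal/mol under the calculated value.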